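I take the step as drawn: `n1c(c([C:4](/[CH:1]=[CH:3]/c2cc(c(OC)c(c2)OC)OC)=O)n2c1sc(C)n2)Cl.C[S-:8]>>[CH:1](/[C@H:3](c1cc(c(c(c1)OC)OC)OC)[S:8]C)=[C:4](\[O-])c1n2c(nc1Cl)sc(n2)C`. The forecaster thought of a soft, negatively charged sulfur meeting an enone. The forecaster was shown the structures, the bonds that change, the method and the questions, and no number. It reasoned that the thiolate would be very reactive in the gas phase. It judged that contacts between the sulfur anion and the polarized hydrogens of the substrate would stabilize the two partners. The barrier should be the cost of leaving those contacts and reorganizing. The forecaster argued that the fused ring system with its chlorine would make the ketone a better acceptor and lower the barrier. It expected the trimethoxyphenyl ring on C3 to work the other way by donating through its para methoxy group. Attack should also cost the conjugation between that ring and the alkene. The forecaster concluded that these effects would keep a barrier in place. It reasoned that sulfur's large radius and the favourable spread of charge would put the C3-S8 separation well beyond a carbon-sulfur single bond.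

Now I read the drawing myself. C3 carries the trimethoxyphenyl ring. C1 is the alkene carbon next to it. C4 is the carbonyl carbon. C3-S8 forms. C3-C1 falls to a single bond. C1-C4 becomes double, and the bond from C4 to its oxygen falls to a single bond. The product carries its negative charge on the oxygen at C4. I commit to that reading.

In kind, the step is a conjugate addition of a thiolate to an unsaturated carbonyl compound.

I need an energy now. Gas-phase electronic energy is meant, counted from the partners' complex. Both energies and geometries were computed with OrbMol v2 (a neural network potential). The potential imitates ωB97M-V with def2-TZVPD. Energies and geometries both carry a correction from a small network taught on like steps at the potential's target DFT level.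

How high is the climb? The computation shows an 11.6 kcal/mol barrier. The blind guess of 5.0 kcal/mol for the barrier was 6.6 kcal/mol too low. The barrier counts from one arrangement and conformer of the partners, and a lower one is not ruled out.

I move to the product side. Next comes a 3.9 kcal/mol reaction energy, from the first minimum to the last.

Now the bonds. GFN2-xTB yielded the Wiberg bond orders and the charges. The saddle point shows a bond order of 0.25 for C3-S8 in the transition structure, a bond order of 1.55 for C3-C1 and a bond order of 1.18 for C1-C4.

I check the two partners next. The substrate has taken up electron density at the saddle point, and the methanethiolate has given up electron density at the transition state.

One question remains, the distance itself. In the product I find C3-S8 at 1.90 Å in the path's last minimum. The optimised saddle point shows C3-S8 at 2.73 Å. The forecast of 2.45 Å for C3-S8 was 0.28 Å too short. The saddle point lies below the separated partners.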